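`C[N:7]([C:2](c1cccnc1)=[O:9])[Si:4](C)(C)C>>C/[N:7]=[C:2](\c1cccnc1)[O:9][Si:4](C)(C)C`

`C[N:7]([CH:2]=[O:9])[Si:4](C)(C)C>>C/[N:7]=[CH:2]/[O:9][Si:4](C)(C)C`

Read from left to right, both reactions drawn here are of one class: each is a 1,3-shift of a silyl group from nitrogen to oxygen.

Both reactions share one reacting core: an amide nitrogen, N7, bonded to a methyl group, to the silicon atom Si4 of a trimethylsilyl group, and to the carbonyl carbon C2, which is doubly bonded to O9. The reactant of the 3-pyridyl member is a nicotinamide and that of the hydrogen member a formamide, each with its nitrogen fully substituted in this way. In both reactions the Si4-O9 bond forms and the Si4-N7 bond breaks. N7-C2 rises to a double bond, and C2-O9 drops to a single bond. The one group that is changed stands on C2: a 3-pyridyl group in one member, a hydrogen atom in the other. The 3-pyridyl group is a six-membered ring with one ring nitrogen, joined to C2 through a ring carbon. C2 lies between N7 and O9, the two atoms that exchange the silicon, and it holds neither of the bonds to Si4. Each product is a silyl imidate, with the methyl group on N7 and the trimethylsilyl group on O9.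

Which barrier is the lower is said only for gaps over 1.0 kcal/mol; the two barriers have one kind of zero: the reactant at its lowest located minimum; both media are asked on one set of geometries, optimised in the gas phase; every barrier below is an electronic energy at B3LYP-D3(BJ)/def2-SVP.

In the gas phase one finds a barrier of 16.8 kcal/mol for the 3-pyridyl member and of 21.4 kcal/mol for the hydrogen member: the 3-pyridyl member has the lower one, by 4.6 kcal/mol.

In a conductor-like polarizable continuum model of toluene, the 3-pyridyl member has a barrier of 17.5 kcal/mol and the hydrogen member one of 22.0 kcal/mol: the 3-pyridyl member has the lower one, by 4.5 kcal/mol.

Going from the gas phase to the conductor-like model of toluene, the barrier of the 3-pyridyl member moves by +0.7 kcal/mol, that of the hydrogen member by +0.6 kcal/mol; the hydrogen member's barrier less the 3-pyridyl member's makes a gap of +4.6 kcal/mol before the change and of +4.5 kcal/mol after, a move of 0.1 kcal/mol.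

Among 244 counted pairs that 171 reactions of the class form, the same change of medium moves a barrier by 0.4 kcal/mol in the median and a pair's gap by 0.1 kcal/mol, sizes without sign; eight of ten gaps move by 0.3 kcal/mol or less; of the 162 pairs whose gap is called in the gas phase, the order is kept in the conductor-like model of toluene by 155, turned round by none and too close to call for 7; the count holds this pair too.

When a further pair of the class is taken up, the gap in the conductor-like model of toluene is estimated as the gap in the gas phase, plus or minus 0.3 kcal/mol in eight cases of ten; against a gap's 0.1 kcal/mol, a barrier's own median move is 0.4 kcal/mol: twice as much or more; how true the continuum model is lies outside these numbers.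

Here the gap moves by 0.1 kcal/mol and so lies within the 0.3 kcal/mol that eight of ten keep; the 3-pyridyl member has the lower barrier in the gas phase and in the conductor-like model of toluene alike: the order holds.

How often such an estimate holds was counted on some computed cases of the class; for further cases it may hold less often.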